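Take the ring of six reacting atoms at the saddle point, a chair, and ask which atoms make it up. You need the reaction as drawn to answer that: `Br[C:3](=[CH2:8])[CH2:6][CH2:2][C:9](Br)=[CH2:5]>>Br[C:3]([CH2:8][CH2:5][C:9](Br)=[CH2:2])=[CH2:6]`.

What do you see on the left? A chain of six carbons with two double bonds in it. Read along it. C8 is a methylene end, double-bonded to C3. C3 bears a bromine and is joined to the methylene C6. C6 is joined to the methylene C2. C2 is joined to C9, which bears the second bromine, and C9 is double-bonded to the methylene end C5. Those six carbons, C8, C3, C6, C2, C9 and C5, are the atoms of the ring at the saddle point.

Now, what has to happen to reach the right side? Look at the two ends of the chain. On the right, C8 and C5 are bonded to each other, and C6 and C2 have parted. So C8-C5 forms and C6-C2 breaks. How many bonds is that? One forms and one breaks. The double bonds move as well: C3-C6 rises to a double bond and C2-C9 rises to a double bond, while C8-C3 drops to a single bond and C9-C5 drops to a single bond. Go round the ring at the saddle point and you find that each of its six bonds is on this list.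

Where do the bromines go? Each stays on its carbon, C3 or C9. The methylene groups swap roles: C6 and C2 were inside the chain and are now its ends, while C8 and C5 were the ends and are now inside it. Strip the labels from both sides and you read `C=C(Br)CCC(=C)Br` and `C=C(Br)CCC(=C)Br`: the same molecule.

Energies are electronic, at B3LYP-D3(BJ)/def2-SVP; the barrier is counted from the minimum at the reactant end of the path; each number in a solvent rests on single points at the gas-phase geometries and is set against the gas phase; 0.5 kcal/mol or less counts as about the same.

The calculation finds a barrier of 29.2 kcal/mol in the gas phase.

With the conductor-like model, acetonitrile lowers the barrier by 0.1 kcal/mol; toluene lowers it by 0.1 kcal/mol: both count as about the same as in the gas phase.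

With SMD, acetonitrile lowers the barrier by 1.3 kcal/mol; toluene lowers it by 1.2 kcal/mol.

Between the conductor-like model and SMD the barrier differs most for acetonitrile: by 1.2 kcal/mol, SMD's being the lower.

By charge is meant the IAO charge.

The labelled atoms are the six chain carbons C8, C3, C6, C2, C9 and C5, with the bromines on C3 and C9, and at them C8-C5 forms, C6-C2 breaks, C3-C6 and C2-C9 rise to double bonds, and C8-C3 and C9-C5 drop to single bonds.

Signs aside, the labelled atoms bear about as much charge at the transition state as at the reactant end of the path: within 0.10 e.

Take the 8,461 steps computed alike whose labelled atoms bear about as much charge, signs aside, at the transition state, within 0.10 e: in every 100 of them acetonitrile in the conductor-like model lowers the barrier in 54, leaves it about the same in 33 and raises it in 13; this step is among the 33 with about the same barrier; in SMD acetonitrile lowers this step's barrier.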